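Take the reaction as drawn, and start with what sits on and next to the reacting atoms: `CC[S:4]([CH2:1][CH3:7])=[N:5]C(=O)c1cccc(F)c1>>[CH2:7]=[CH2:1].CC[S:4][NH:5]C(=O)c1cccc(F)c1`. As drawn, from left to right, this step is a syn elimination of a sulfilimine over five centres, the nitrogen taking the beta hydrogen, giving an alkene and a sulfenamide.

What do you find on the sulfur? S4 has three neighbours: N5, joined to it by a drawn double bond, and the carbons of two ethyl groups. Only one of those ethyl groups carries labels. Its methylene carbon, C1, is bonded to S4, and its methyl carbon, C7, holds three hydrogens, one of them H7. And on the nitrogen? N5 bears an acyl group, whose carbonyl carbon is joined to a benzene ring with a fluorine meta to that carbon.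

Now look at the right-hand side, where you have two molecules. One is ethene, made up of C7 and C1, each with two hydrogens. The other is the sulfenamide, in which S4 has two neighbours, an ethyl carbon and N5, and the sulfur-nitrogen bond is drawn single. N5 has three neighbours there: S4, the carbonyl carbon and the former H7.

Which bonds are new, and which are gone? H7 passes from C7 to N5: H7-N5 forms and H7-C7 breaks. C1-S4 breaks too, and C7-C1 rises to a double bond. Are any formal charges drawn? None, on either side.

All energies are electronic energies in the gas phase; each reaction energy is taken between the separate, relaxed molecules of the two sides; both levels are run on one set of geometries, from B3LYP-D3(BJ)/def2-SVP. The reaction energy of this step is 5.5 kcal/mol at M06-2X/def2-TZVP, 6.6 kcal/mol at ωB97M-V/def2-TZVP: a shift of +1.1 kcal/mol. In this class, with 95 steps counted, shifts run from +0.6 kcal/mol to +1.4 kcal/mol in eight cases of ten, with a median of +1.0 kcal/mol; among those counted, this step lies inside that span. On a further step of the class, add 1.0 kcal/mol to the value at M06-2X/def2-TZVP, and the result estimates that step's reaction energy at ωB97M-V/def2-TZVP, usually to within 0.4 kcal/mol (how far that span reaches from its median); what the margin covers is the shift's spread among the counted steps, not the error of either level. This step by the rule: 5.5 kcal/mol plus 1.0 kcal/mol comes to 6.5 kcal/mol, against 6.6 kcal/mol at ωB97M-V/def2-TZVP, 0.1 kcal/mol away, inside the margin; the rule aside, 1.1 kcal/mol separates the value at M06-2X/def2-TZVP from the value at ωB97M-V/def2-TZVP.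

How often such an estimate holds was counted on some computed cases of the class; for further cases it may hold less often.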